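Start with what you can read off the drawing, `O[C:7](O)=[O:6].C/[N:3]=[CH:4]\O>>C[N:3]1[C:7](O)(O)[O:6][C@H:4]1O`: C7 carries two hydroxyl groups and a double bond to O6, N3 carries a methyl group, and C4 carries a hydroxyl group and one hydrogen. The bonds that change in this step: a carbon-nitrogen bond forms, a carbon-oxygen bond forms, a carbon-nitrogen double bond becomes a single bond and a carbon-oxygen double bond becomes a single bond; the members of its class, steps that start from two molecules, drawn from a public data set and recomputed here, share this pattern. The sorting looks at the changing bonds and at which of them share an atom, at nothing beyond in the molecules; the members hold up to 9 non-hydrogen atoms.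

What are these two molecules? The one holding C7 is carbonic acid, and the one holding N3 and C4 is an imine with a hydroxyl group on its carbon. Which atoms take new partners? The new bond N3-C7 joins the imine nitrogen to the carbon of the acid. The new bond C4-O6 joins the imine carbon to the doubly bonded oxygen of the acid. And what happens to the two double bonds? C7-O6 drops to a single bond, and C4-N3 drops to a single bond.

What shape do you get at the saddle point? There the reacting atoms form a ring of four atoms. The product holds a four-membered ring that runs N3, C7, O6, C4 and back to N3. C7 now bears two hydroxyl groups besides its ring bonds to N3 and O6, C4 bears a hydroxyl group and a hydrogen besides its ring bonds to O6 and N3 and is drawn as a stereocentre, and N3 bears its methyl group between the two ring carbons.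

The geometries come from B3LYP-D3(BJ)/def2-SVP; the barriers, electronic energies in the gas phase, count from the separated molecules. Between M06-2X/def2-TZVP and ωB97M-V/def2-TZVP this step's barrier moves by -1.8 kcal/mol: from 41.9 kcal/mol to 40.1 kcal/mol. In its class, 88 steps computed alike, the same change comes to -1.5 kcal/mol in the median and to between -2.3 kcal/mol and -0.9 kcal/mol in eight of ten: this step lies inside that span. For a next step of this class computed alike, add the class's median to its barrier at M06-2X/def2-TZVP and allow 0.8 kcal/mol either way for the barrier at ωB97M-V/def2-TZVP: the sum lay that near in eight of ten or more of the steps counted. Taken as it is, this step's barrier at M06-2X/def2-TZVP misses the one at ωB97M-V/def2-TZVP by 1.8 kcal/mol; with the median added it reads 40.4 kcal/mol and misses by 0.3 kcal/mol: within the allowance. This step is one of the 88 steps counted.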